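How high is the barrier of this step, and what do its changing bonds look like at the saddle point: `[C@]12(Sc3ccccn3)O[C@]([C@H](O)[C@H:9]([C@@H:5]2[O:2][C:6](C)=[O:4])O)(c2ccc(c(c2)Cc2ccc(cc2)OCC)Cl)OC1>>[CH:5]1[C@]2(O[C@@](OC2)(c2cc(c(Cl)cc2)Cc2ccc(cc2)OCC)[C@H](O)[C:9]=1O)Sc1ncccc1.[C:6](=[O:2])(C)[OH:4]`?

Seeing these structures, the forecaster pictured O4 reaching over to H9 on C9 in a cyclic arrangement. Read left to right, the step is a loss of acetic acid from an acetate.

Let us read the drawing bond by bond. O4-H9 forms, C5-O2 breaks and C9-H9 breaks. C5-C9 turns into a double bond, O2-C6 becomes a double bond and C6-O4 becomes a single bond. In the reactant, C9 carries H9 and a hydroxyl group, and C5 carries the acetate through O2. In the products, that hydroxyl group stands on the new double bond, and the former H9 sits on O4 of acetic acid.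

Now follow the forecaster's reasoning on the barrier. It reasoned that C5 should carry positive charge and the acetate unit negative charge at the transition state. The forecaster argued that nothing should stabilise that separation in the gas phase. The forecaster reasoned that the oxygens and the sulfur near the neighbouring bridgehead carbon should disfavour cationic character at C5. It also expected the rigid dioxabicyclic framework to resist flattening at C5 and C9. The forecaster judged that the acidity of H9 should give only some relief. All this was expected to push the barrier up.

The forecaster then turned to the lengths. It concluded that C5-O2 should need to be long despite the disfavoured cationic character. It expected the proton in mid-transfer and closer to O4, because the carboxylate-like unit should be strongly basic.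

Let us go through the calculation one item at a time. Behind the geometries and energies stands OrbMol v2, a neural network potential. The potential imitates ωB97M-V in def2-TZVPD. The electronic energies were corrected by a small network taught on related steps at the potential's target DFT level. The zero is the path's first minimum, in gas-phase electronic energy.

For this acetate the computation gives an activation barrier of 52.2 kcal/mol. The blind forecast of 56.0 kcal/mol for the barrier lies 3.8 kcal/mol over the calculated value. The step as a whole comes with a reaction energy of -1.0 kcal/mol from one end of the path to the other, where the products stay together as one complex. One initial conformer lies behind the barrier.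

Next, the geometry. The carbon-oxygen bond that breaks shows C5-O2 measuring 1.43 Å at the path's start and C5-O2 at 2.00 Å in the transition structure. The forecast of 2.20 Å for C5-O2 is 0.20 Å longer than the calculated value. The bond that gives up the proton appears with C9-H9 at 1.09 Å at the path's reactant end and C9-H9 at 1.33 Å in the transition state.

Before the last length, look at the bonding. Bond orders are Wiberg's, computed with GFN2-xTB. The two breaking bonds stand as C5-O2 with a bond order of 0.32 at the transition state and C9-H9 with a bond order of 0.41. The acetate carbon C6 has C6-O4 with a bond order of 1.39 and O2-C6 with a bond order of 1.48. Between the two ring carbons there is C5-C9 with a bond order of 1.36, and the oxygen receiving the proton shows O4-H9 with a bond order of 0.39.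

That leaves the length of the bond that forms, where the computed structures have O4-H9 measuring 0.98 Å at the end of the path and O4-H9 at 1.29 Å at the saddle. The forecast of 1.28 Å for O4-H9 is 0.01 Å shorter than the calculated value. Zero-point energy is missing from the electronic energies, while a hydrogen moves in this step. A hydrogen bond that is not drawn joins H9 to a hydroxyl oxygen at the transition state and at the end.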